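`[H]/[N:2]=[CH:8]/[CH:5]=[C:1](\C)N.C=[CH2:3]`

Which of C1-C3, N2-H3, C3-H3, N2-C8, C5-C8 and C1-C5 are made, broken or altered in `[H]/[N:2]=[CH:8]/[CH:5]=[C:1](\C)N.C=[CH2:3]>>C=[CH:3][C:1](C)(N)/[CH:5]=[CH:8]\[NH2:2]`? This step is classed by the bonds that change in it: a carbon-carbon bond forms, a hydrogen-nitrogen bond forms, a carbon-hydrogen bond breaks, a carbon-carbon single bond becomes a double bond, a carbon-carbon double bond becomes a single bond and a carbon-nitrogen double bond becomes a single bond; the other members are steps that start from two molecules, taken from a public data set and computed anew, that share this pattern. The sorting looks at the changing bonds and at which of them share an atom, at nothing beyond in the molecules; the members hold up to 9 non-hydrogen atoms.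

Which molecule brings which atoms? The first reactant, `[H]/[N:2]=[CH:8]/[CH:5]=[C:1](\C)N`, is an open chain with N2, C8, C5 and C1 in a row. N2 is double-bonded to C8 and bears one hydrogen. C8 and C5 each bear one hydrogen, and C5 is double-bonded to C1. C1 bears a methyl group and an amino group. The second reactant is ethene, `C=[CH2:3]`. Its carbon C3 bears H3 and one further hydrogen and is double-bonded to a methylene end. Neither molecule carries a formal charge.

What happens at these atoms? H3 changes partner from C3 to N2: C3-H3 breaks and N2-H3 forms. C1-C3 forms between the two molecules. Along the chain, N2-C8 drops to a single bond, C5-C8 rises to a double bond and C1-C5 drops to a single bond. At the saddle point the reacting atoms C1, C3, H3, N2, C8 and C5 form a ring of six atoms.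

What is new in the product, `C=[CH:3][C:1](C)(N)/[CH:5]=[CH:8]\[NH2:2]`? C1 now bears a vinyl group through C3, beside its methyl group, its amino group and C5. N2 now bears two hydrogens, as an amino group on C8 of the new double bond C5-C8.

In this class two molecules meet at the saddle point; its barriers here are measured from the separated molecules, at B3LYP-D3(BJ)/def2-SVP, on that level's own geometries and harmonic frequencies, each gas ideal at 1 atm, 298.15 K. A free energy of activation holds more than the electronic barrier: the changes in zero-point energy and thermal enthalpy, and the entropy change times minus the temperature. In electronic energy the barrier is 35.6 kcal/mol, in free energy 46.0 kcal/mol: this step's correction comes to +10.4 kcal/mol. Two molecules become one unit at the saddle point, so free motion turns into vibration: the entropy term alone comes to +12.6 kcal/mol. 48 steps counted for the class: a median correction of +10.1 kcal/mol, four in five between +8.0 kcal/mol and +11.2 kcal/mol; this step's correction lies inside that range. To estimate a further step of this class, add 10.1 kcal/mol to its electronic barrier and expect to be within 2.1 kcal/mol, as for at least four in five counted steps. For this step the sum is 45.7 kcal/mol, the computed barrier 46.0 kcal/mol: a gap of 0.3 kcal/mol, inside the margin.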